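A: Start with the drawn reactant, `C1COC([C@@H:9]([O:6][CH:5]=[CH2:8])[CH:7]=[CH2:3])O1`. C9 carries three things besides its hydrogen: the ether oxygen O6, the vinyl group made of C7 and C3, and a dioxolane ring of five atoms attached through its acetal carbon. O6 in turn bears a second vinyl group, C5 and C8.

B: So the chain runs C8, C5, O6, C9, C7, C3. And the product?

A: `C1COC(/[CH:9]=[CH:7]/[CH2:3][CH2:8][CH:5]=[O:6])O1`. C8-C3 forms and O6-C9 breaks. C5-O6 rises to a double bond, which gives the aldehyde, and C9-C7 rises to a double bond next to the dioxolane. C8-C5 drops to a single bond, and C7-C3 drops to a single bond.

B: What shape do the reacting atoms take at the transition state?

A: A ring of six atoms, a chair.

B: What would somebody say who saw only the structures?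

A: The forecaster reasoned that a shift around such a chair-shaped ring should pass through one transition state, so that the path would run in one stage. The forecaster thought that the acetal group on C9 would stabilise the carbon that is losing its oxygen, so that O6-C9 would change before C8-C3. It reasoned that the strong carbonyl of the product would pull the transition state toward the reactant side, yet with both bonds partly changed there it expected a central one. For the barrier, the forecaster assumed the value usual for an unsubstituted ether of this type and expected the substituent on C9 to take a little off it.

B: Then follow the path. Conventions before anything else.

A: For the energies, barriers are counted from the minimum at the reactant end of the path; unless something else is named they are given in electronic energy, in the gas phase, at B3LYP-D3(BJ)/def2-SVP. For the bonds, by bond order is meant the Wiberg bond order in the IAO basis.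

B: Take a point on the way up and look at the two sigma bonds.

A: 27% into the stretch of the path in which the bonds change, the electronic energy at B3LYP-D3(BJ)/def2-SVP in the gas phase stands at 22.4 kcal/mol above the minimum at the reactant end of the path; C8-C3 is 2.54 Å long (bond order 0.15), O6-C9 is 1.78 Å long (0.60).

B: Where does the top come?

A: On the stretch, the transition state lies at 42% of the stretch of the path in which the bonds change. The calculation gives a 24.8 kcal/mol barrier in electronic energy above the minimum at the reactant end of the path at B3LYP-D3(BJ)/def2-SVP in the gas phase. Energy recomputed on the same geometry yields a 31.1 kcal/mol barrier in electronic energy above the minimum at the reactant end of the path at ωB97M-V/def2-TZVP//B3LYP-D3(BJ)/def2-SVP in the gas phase.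

B: How does that number stand against the blind one?

A: The blind forecast of 28.0 kcal/mol for the barrier in electronic energy above the minimum at the reactant end of the path at B3LYP-D3(BJ)/def2-SVP in the gas phase was 3.2 kcal/mol too high.

B: Now a point just past the top, same two bonds.

A: 51% into the stretch of the path in which the bonds change, the electronic energy at B3LYP-D3(BJ)/def2-SVP in the gas phase stands at 23.7 kcal/mol above the minimum at the reactant end of the path; C8-C3 is 2.29 Å long (bond order 0.41), O6-C9 is 2.04 Å long (0.30).

B: What about the place of the saddle point, judged by the bonds?

A: As to position, the blind forecast that the transition state would be central holds: judged by how far the bond changes have come, the transition state is central.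

B: And the number of stages?

A: The forecast that the path would run in one stage holds: along the path the bonds change in one stage.

B: That leaves the sequence of O6-C9 and C8-C3.

A: On the sequence: the forecast that O6-C9 would change before C8-C3 along the path has the numbers leaning in its favour: they put O6-C9 ahead, though not by enough on every measure for a firm call.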